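`CC(=O)c1ccc(C[C:5]#[CH:1])cc1.C[S:4][OH:6]`

The question is how high the barrier of this step stands at each of several levels of theory, all applied to one set of optimised structures.

The bonds that have to form are C1-H6 and C5-S4, and the bond that has to break is O6-H6, in the reaction `CC(=O)c1ccc(C[C:5]#[CH:1])cc1.C[S:4][OH:6]>>CC(=O)c1ccc(C[C:5](=[CH2:1])[S@:4](C)=[O:6])cc1`. Reading the drawing from left to right, H6 sits on O6 in the reactant and on C1 in the product. C1 is the terminal carbon of the triple bond and ends as a methylene end with two hydrogens. C5 carries the methylene group that links it to the benzene ring, whose acetyl group stands para to that link, and in the product C5 also carries the sulfur. S4 keeps its methyl group and stays bonded to O6, and the sulfur-oxygen link is drawn single on the left and double on the right. C1-C5 is drawn triple on the left and double on the right. The acetyl group stays as drawn on both sides.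

As drawn, from left to right, this step is a syn addition of a sulfenic acid to an alkyne over five centres, giving the vinyl sulfoxide.

The saddle point and the minima on both sides were optimised at B3LYP-D3(BJ)/def2-SVP, and every other level here is a single point on those structures. What does the step cost at the level of the optimisation? What does each of the other levels give for this same saddle point? What do the two ends of the path give for the reaction energy? And how far, and in which direction, does each barrier lie from the value at the level of the optimisation?

For the energies that come now, the setting, unless another is named: electronic energy, B3LYP-D3(BJ)/def2-SVP, the gas phase, with a barrier measured from the complex of the two partners. The step costs a barrier of 15.3 kcal/mol in electronic energy above the complex of the two partners at B3LYP-D3(BJ)/def2-SVP in the gas phase. The second level brings a barrier of 15.2 kcal/mol in electronic energy above the complex of the two partners at B3LYP-D3(BJ)/6-31G(d)//B3LYP-D3(BJ)/def2-SVP in the gas phase. A single point at the third level yields a barrier of 22.0 kcal/mol in electronic energy above the complex of the two partners at M06-2X/6-311+G(d,p)//B3LYP-D3(BJ)/def2-SVP in the gas phase. The calculation at the fourth level arrives at a barrier of 11.8 kcal/mol in electronic energy above the complex of the two partners at PBE0-D3(BJ)/def2-TZVP//B3LYP-D3(BJ)/def2-SVP in the gas phase.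

Now the reaction energies, taken in the same order. The vinyl sulfoxide lies at the end of the path with a reaction energy that comes to -16.7 kcal/mol in electronic energy between the minima at the two ends of the path at B3LYP-D3(BJ)/def2-SVP in the gas phase. The second level brings a reaction energy that comes to -22.1 kcal/mol in electronic energy between the minima at the two ends of the path at B3LYP-D3(BJ)/6-31G(d)//B3LYP-D3(BJ)/def2-SVP in the gas phase. The third level yields a reaction energy that comes to -12.3 kcal/mol in electronic energy between the minima at the two ends of the path at M06-2X/6-311+G(d,p)//B3LYP-D3(BJ)/def2-SVP in the gas phase. The fourth level arrives at a reaction energy that comes to -29.7 kcal/mol in electronic energy between the minima at the two ends of the path at PBE0-D3(BJ)/def2-TZVP//B3LYP-D3(BJ)/def2-SVP in the gas phase.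

That leaves the shifts of the barrier, set against the level of the optimisation and again in the same order. In electronic energy in the gas phase, the change from B3LYP-D3(BJ)/def2-SVP to B3LYP-D3(BJ)/6-31G(d)//B3LYP-D3(BJ)/def2-SVP moves the barrier, counted from the complex of the two partners, by 0.1 kcal/mol: the two values count as about the same. For the third level, in electronic energy in the gas phase, the change from B3LYP-D3(BJ)/def2-SVP to M06-2X/6-311+G(d,p)//B3LYP-D3(BJ)/def2-SVP raises the barrier, counted from the complex of the two partners, by 6.7 kcal/mol. For the fourth level, in electronic energy in the gas phase, the change from B3LYP-D3(BJ)/def2-SVP to PBE0-D3(BJ)/def2-TZVP//B3LYP-D3(BJ)/def2-SVP lowers the barrier, counted from the complex of the two partners, by 3.5 kcal/mol. Outside that comparison, ωB97M-V/def2-TZVP, which benchmarks usually find more accurate, gives this step a barrier of 18.8 kcal/mol and a reaction energy of -23.4 kcal/mol on the same geometries.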